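Which bonds change in `CC(=O)[C:2]#[N+:1][S-:8].C1CC[C:4](=[O:6])C1>>CC(=O)[C:2]1=[N:1][S:8][O:6][C:4]12CCCC2`, and how does the barrier of this step differ between two kinds of calculation?

Two bonds have to be made, C2-C4 and S8-O6, while C2-N1 goes from triple to double and C4-O6 drops to a single bond.

As drawn, from left to right, this step is a 1,3-dipolar cycloaddition of a nitrile sulfide to a carbonyl group.

This way round is one of two ways in which these two partners could add; calculation alone does not settle which way such partners take in an experiment.

The nitrile sulfide carries an acetyl group on C2. N1 bears the formal positive charge, and S8, bonded to N1, bears the formal negative charge. C2 and S8 are the two ends of the three-atom unit that reacts. The partner is cyclopentanone, in which the carbonyl carbon C4 is a member of a five-membered carbocycle and carries O6. New in the product is a second five-membered ring, made up of C2, N1, S8, O6 and C4, and the formal charges are gone. C4 is now a spiro centre shared by the two rings, C2 bears the new bond to C4 beside its acetyl group, and S8 stands between N1 and O6.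

The geometries come from B3LYP-D3(BJ)/def2-SVP; the barriers, electronic energies in the gas phase, count from the separated molecules.

From B3LYP/def2-SVP to B3LYP-D3(BJ)/def2-SVP this step's barrier goes from 25.4 kcal/mol to 16.8 kcal/mol: by -8.6 kcal/mol.

The median move among 52 steps of its class computed alike is -7.7 kcal/mol; between -9.1 kcal/mol and -6.0 kcal/mol fall eight of ten moves: this step lies inside that span.

For a next step computed alike, put the B3LYP-D3(BJ)/def2-SVP barrier at the B3LYP/def2-SVP barrier plus the class's median, allowance 1.7 kcal/mol: for eight of ten or more of the counted steps the allowance was enough.

Before anything is added, this step's two barriers stand 8.6 kcal/mol apart; the sum comes to 17.7 kcal/mol with the median, 0.9 kcal/mol away: within the allowance.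

This step does not belong to the 52 steps counted.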